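`COc1ccccc1[C:5]1=[C:8](C#N)[C@H:3]2O[C@@H:6]1[CH:2]=[CH:7]2>>COc1ccccc1[C:5]#[C:8]C#N.o1[cH:3][cH:7][cH:2][cH:6]1`

`CC[C:5]1=[C:8](C#N)[C@@H:3]2O[C@H:6]1[CH:2]=[CH:7]2>>CC[C:5]#[C:8]C#N.o1[cH:3][cH:7][cH:2][cH:6]1`

Read from left to right, both reactions drawn here are of one class: each is a retro-Diels-Alder loss of an alkyne from a 7-oxanorbornadiene to a furan.

The single change between the two structures is the group on C5: the 2-methoxyphenyl member carries a benzene ring there, bound through one ring carbon, with a methoxy group on the neighbouring ring position, and the ethyl member carries a two-carbon chain. The rest of the drawing is shared. Each reactant is a bicycle of six ring carbons spanned by one bridging oxygen atom. That oxygen links the bridgehead atoms C3 and C6. Two further bridges connect these bridgeheads: C8 and C5, joined by a double bond, and C7 and C2, joined by a double bond of their own. C8 bears a cyano group. In both members, C3-C8 and C6-C5 break, and no bond between separate atoms is drawn as forming. C5-C8 rises to a triple bond. C3-C7 and C2-C6 gain double-bond character, and C7-C2 drops to a single bond. The varied group stands directly on a reacting atom: C5 loses its bond to C6 and keeps the group. The products are furan, built from C3, C7, C2, C6 and the bridging oxygen, and an alkyne that holds C5, C8 and their substituents.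

Every barrier below is an electronic energy at B3LYP-D3(BJ)/def2-SVP; either member's barrier starts from the reactant at its lowest located minimum; both media use one set of geometries, optimised in the gas phase; no lower barrier is named where the two lie within 1.0 kcal/mol.

The barriers in the gas phase are 33.4 kcal/mol for the 2-methoxyphenyl member and 31.7 kcal/mol for the ethyl member; the gap is 1.7 kcal/mol, and the lower barrier is the ethyl member's.

In a conductor-like polarizable continuum model of acetonitrile one finds a barrier of 32.9 kcal/mol for the 2-methoxyphenyl member and of 31.1 kcal/mol for the ethyl member: the two lie 1.8 kcal/mol apart, and the ethyl member has the lower barrier.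

Going from the gas phase to the conductor-like model of acetonitrile, the barrier of the 2-methoxyphenyl member moves by -0.5 kcal/mol, that of the ethyl member by -0.6 kcal/mol; the ethyl member's barrier less the 2-methoxyphenyl member's makes a gap of -1.7 kcal/mol before the change and of -1.8 kcal/mol after, a move of 0.1 kcal/mol.

Among 202 counted pairs that 157 reactions of the class form, 0.2 kcal/mol is the median size of a barrier's move and 0.3 kcal/mol that of a gap's; eight of ten gaps move by 0.5 kcal/mol or less; of the 95 pairs whose gap is called in the gas phase, the order in the conductor-like model of acetonitrile is the same in 90, the reverse in none and too close to call in 5; this pair is among those counted.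

Turning to a further pair of the class, the gap in the gas phase carries over to the conductor-like model of acetonitrile as it is, within 0.5 kcal/mol in eight cases of ten; a barrier by itself moves by 0.2 kcal/mol in the median, no further than a gap (0.3 kcal/mol); these numbers are on the change of medium alone, not on how true the continuum model is.

This pair's own move of the gap, 0.1 kcal/mol, lies within the 0.5 kcal/mol that covers eight cases of ten; the ethyl member has the lower barrier in the gas phase and in the conductor-like model of acetonitrile alike: the order holds.

How often such an estimate holds was counted on some computed cases of the class; for further cases it may hold less often.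

Outside that comparison, on the same geometries, the more reliable ωB97M-V/def2-TZVP gives gas-phase barriers of 40.5 kcal/mol for the 2-methoxyphenyl member and 39.5 kcal/mol for the ethyl member.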